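What could the forecaster see? Only the structures, the bonds that change, the level and the medium. It saw no number of the calculation. So I start where it started.

The reaction as drawn: `CC[C:1]#[N+:8][CH2-:4].CCC/[CH:5]=[CH:3]\C>>CCC[C@@H:5]1[CH2:4][N:8]=[C:1](CC)[C@@H:3]1C`.

The step drawn here, read from left to right, is a 1,3-dipolar cycloaddition of a nitrile ylide to an alkene.

Partner A is `[CH2-:4][N+:8]#[C:1]CC`, which bears C1, C4 and N8, and partner B is `C/[CH:3]=[CH:5]\CCC`, which bears C3 and C5.

I read the drawing. C1 carries the ethyl group and is triply bonded to N8. N8 carries the formal plus charge. C4 is a methylene end with the formal minus charge. C3 carries a methyl group and C5 a propyl group, and these two carbons share a cis double bond. Two bonds form: C1-C3 and C4-C5. C3-C5 drops to a single bond, and C1-N8 drops to a double bond. The drawn product holds a five-membered ring with one nitrogen in it.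

Now I follow its reasoning. The forecaster pictured partner A as a high-lying, electron-rich dipole. It reasoned that the occupied orbital of partner A would give electrons to the empty orbital of partner B. The forecaster expected the largest coefficient of that orbital on C4, which is probably a mistake: in a nitrile ylide like this one it usually lies on the nitrile carbon, C1. On the forecaster's premise, C4-C5 should be the more advanced bond, and C1 should lag as an electrophilic end. The forecaster argued that the methyl and propyl groups would hardly tell the two alkene carbons apart. So C4-C5 was expected to be the shorter bond at the transition state, and C1-C3 was expected to be the longer one. The forecaster judged the height of the barrier from the reactivity of the dipole. It reasoned that trading a high-energy ylide for two sigma bonds and a stable cyclic imine would release much energy. It concluded that the transition state should be early, with both forming bonds still long.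

Now the calculation. The setting, unless another is named: enthalpy, PBE0-D3(BJ)/def2-TZVP//B3LYP-D3(BJ)/def2-SVP, the gas phase, with a barrier measured from the separated molecules.

I begin with the whole step. It comes to a reaction energy of -71.7 kcal/mol at PBE0-D3(BJ)/def2-TZVP//B3LYP-D3(BJ)/def2-SVP in the gas phase, in enthalpy, between the separate, relaxed molecules of the two sides.

Next I take the saddle point apart into its costs. The 10.9 kcal/mol of electronic energy to distort partner A, the 6.0 kcal/mol of electronic energy to distort partner B and the electronic interaction energy of -10.9 kcal/mol between them add up to the barrier of 6.0 kcal/mol in electronic energy above the separated molecules at B3LYP-D3(BJ)/def2-SVP in the gas phase.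

The climb to the saddle point comes out as a barrier of 6.8 kcal/mol at PBE0-D3(BJ)/def2-TZVP//B3LYP-D3(BJ)/def2-SVP in the gas phase, in enthalpy, above the separated molecules.

The blind forecast of 10.0 kcal/mol for the barrier in enthalpy above the separated molecules at PBE0-D3(BJ)/def2-TZVP//B3LYP-D3(BJ)/def2-SVP in the gas phase turned out 3.2 kcal/mol too high.

I turn to the frontier orbitals of the two partners. The gap from the HOMO of partner B to the LUMO of partner A at B3LYP-D3(BJ)/def2-SVP, 6.5 eV, is larger than the gap from the HOMO of partner A to the LUMO of partner B at B3LYP-D3(BJ)/def2-SVP, 5.9 eV.

Which way does charge move at the saddle point? Bond orders are Wiberg bond orders in the IAO basis and charges are IAO charges, at B3LYP-D3(BJ)/def2-SVP. Here partner A has given up 0.09 e of charge at the transition state, and partner B has taken up 0.09 e of charge at the transition state.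

Now the geometry, one new bond at a time. The optimised structure has a C1-C3 distance of 2.40 Å at the transition state.

The forecast of 2.45 Å for C1-C3 turned out 0.05 Å too long, which counts as a hit.

The other new bond stands at a C4-C5 distance of 2.54 Å.

The forecast of 2.25 Å for C4-C5 turned out 0.29 Å too short. The guess that C4-C5 would be shorter than C1-C3 did not hold.

For scale, the product end of the path has a C1-C3 distance of 1.53 Å at the product end of the path and a C4-C5 distance of 1.55 Å.

How far have the bonds come? The saddle point carries a bond order of 0.24 for C1-C3 at the transition state and a bond order of 0.23 for C4-C5. Of the bonds already present, I read a bond order of 1.66 for C3-C5 and a bond order of 1.43 for C4-N8.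

On average the two forming bonds stand at 24% of their change in bond order.

The path runs in one stage, and along the path C4-C5 and C1-C3 change together.

The blind forecast that the transition state would be early holds: this is an early transition state.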